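Two bonds have to be made in `CO[C:7]1=[CH:8]C[CH:6]=[CH:9]1.c1coc([CH:4]=[O:1])n1>>CO[C:7]1=[CH:9][C@@H:6]2C[C@H:8]1[O:1][C@@H:4]2c1ncco1`: C6-C4 and C8-O1. We look for a bond that has to be broken outright, and the drawing shows none. What it shows is a reshuffling of the double bonds. C4-O1 drops to a single bond. C6-C9 drops to a single bond, C7-C8 drops to a single bond, and C9-C7 rises to a double bond.

On the left we have a five-membered carbon ring with a methoxy group on C7 and a methylene between C6 and C8. The other molecule carries C4-O1 on a five-membered ring that holds one oxygen and one nitrogen. On the right, C6 and C8 are joined by three bridges: the methylene, the pair C9 and C7, and the pair C4 and O1. The step drawn here, read from left to right, is a hetero-Diels-Alder reaction of a diene with a heterodienophile.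

At the saddle point the reacting atoms form a ring of six atoms, and the transition state is endo. The saddle point and the minima on both sides were optimised at B3LYP-D3(BJ)/def2-SVP, in the gas phase. Every other level that we bring to the board is a single point on those geometries. Two questions are open. How high is the barrier of this step? And what does each of the other levels do to it? For the numbers, what follows is electronic energy at B3LYP-D3(BJ)/def2-SVP in the gas phase, with each barrier counted from the separated molecules, wherever nothing else is named.

We take the shifts now, ahead of any barrier itself, going name by name and, within a name, one basis set after another. The first name on the board has two entries. From B3LYP-D3(BJ)/def2-SVP to B3LYP/6-31G(d)//B3LYP-D3(BJ)/def2-SVP the barrier, counted from the separated molecules, rises by 6.8 kcal/mol; both barriers are in electronic energy in the gas phase. Its second entry keeps the name and swaps the basis set, and here from B3LYP-D3(BJ)/def2-SVP to B3LYP/def2-SVP//B3LYP-D3(BJ)/def2-SVP the barrier, counted from the separated molecules, rises by 7.9 kcal/mol; both barriers are in electronic energy in the gas phase. The other name comes next, again with two entries. From B3LYP-D3(BJ)/def2-SVP to M06-2X/6-31G(d)//B3LYP-D3(BJ)/def2-SVP the barrier, counted from the separated molecules, moves by 0.3 kcal/mol: the two values count as about the same; both barriers are in electronic energy in the gas phase. Its remaining entry brings in the last basis set of the board: from B3LYP-D3(BJ)/def2-SVP to M06-2X/def2-TZVP//B3LYP-D3(BJ)/def2-SVP the barrier, counted from the separated molecules, rises by 4.0 kcal/mol; both barriers are in electronic energy in the gas phase.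

Now the barriers themselves, in that same order, with the level of the geometry at the head of the column. The calculation gives a barrier of 16.6 kcal/mol in electronic energy above the separated molecules at B3LYP-D3(BJ)/def2-SVP in the gas phase. Beneath it we write a barrier of 23.4 kcal/mol in electronic energy above the separated molecules at B3LYP/6-31G(d)//B3LYP-D3(BJ)/def2-SVP in the gas phase. The next line carries a barrier of 24.5 kcal/mol in electronic energy above the separated molecules at B3LYP/def2-SVP//B3LYP-D3(BJ)/def2-SVP in the gas phase. Under the other name we have a barrier of 16.9 kcal/mol in electronic energy above the separated molecules at M06-2X/6-31G(d)//B3LYP-D3(BJ)/def2-SVP in the gas phase. The column closes with a barrier of 20.6 kcal/mol in electronic energy above the separated molecules at M06-2X/def2-TZVP//B3LYP-D3(BJ)/def2-SVP in the gas phase.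

One question remains: how much energy lies between the two sides of the drawing? The optimised structures give a reaction energy of -9.3 kcal/mol in electronic energy between the separate, relaxed molecules of the two sides at B3LYP-D3(BJ)/def2-SVP in the gas phase. In the second line of this new column stands a reaction energy of -2.8 kcal/mol in electronic energy between the separate, relaxed molecules of the two sides at B3LYP/6-31G(d)//B3LYP-D3(BJ)/def2-SVP in the gas phase. The third line holds a reaction energy of -2.1 kcal/mol in electronic energy between the separate, relaxed molecules of the two sides at B3LYP/def2-SVP//B3LYP-D3(BJ)/def2-SVP in the gas phase. Under the other name we write a reaction energy of -17.0 kcal/mol in electronic energy between the separate, relaxed molecules of the two sides at M06-2X/6-31G(d)//B3LYP-D3(BJ)/def2-SVP in the gas phase. The last entry on the board is a reaction energy of -11.6 kcal/mol in electronic energy between the separate, relaxed molecules of the two sides at M06-2X/def2-TZVP//B3LYP-D3(BJ)/def2-SVP in the gas phase.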